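The first thought on seeing the structures starts from the drawing: `C1CC1[C:2]([CH:4]=[CH2:8])=[CH2:5].FC(F)[CH:7]=[O:9]>>FC(F)[C@H:7]1[CH2:8][CH:4]=[C:2](C2CC2)[CH2:5][O:9]1`. The step drawn here, read from left to right, is a hetero-Diels-Alder reaction of a diene with a heterodienophile. Partner A is `[CH2:8]=[CH:4][C:2](=[CH2:5])C1CC1`, which bears C2, C4, C5 and C8, and partner B is `[O:9]=[CH:7]C(F)F`, which bears C7 and O9.

Read off the drawing, C8 and C5 are the two ends of the diene of partner A, and C2 carries the cyclopropyl group. Partner B is an aldehyde whose carbon C7 carries the difluoromethyl group. C8-C7 forms and C5-O9 forms, which closes a six-membered ring in the product. C4-C2 rises to a double bond, while C8-C4, C2-C5 and C7-O9 each drop to a single bond.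

The forecaster reasoned that the cyclopropyl group would act as a mild donor through its bent ring bonds. It reasoned that the two fluorines would pull electron density out of the carbonyl and make C7 a good electrophilic site. The forecaster concluded that the diene would donate into the aldehyde, and it expected the two new bonds to form to very different extents at the transition state. The forecaster argued that C7 would be drawn toward C8 and that C8-C7 would be the tighter contact at the saddle point. It reasoned that the oxygen lone pairs would repel the diene and that O9 would close late, so that C5-O9 would stay considerably longer. It guessed a barrier in keeping with an activated aldehyde that meets its partner with no catalyst. It reasoned that one bond would be well along and the other just starting, and that such a saddle point would be central.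

Now the structures as computed. Along the path the bonds change in one stage. The transition state is endo, with the reacting atoms in a ring of six. The optimised structure has C8-C7 measuring 2.03 Å at the transition state; the forecast of 2.05 Å for C8-C7 is 0.02 Å longer than the calculated value and counts as a hit. The other new bond appears with C5-O9 measuring 2.10 Å. The forecast of 2.50 Å for C5-O9 is 0.40 Å longer than the calculated value. The path ends with C8-C7 measuring 1.53 Å at the product end of the path and C5-O9 measuring 1.42 Å.

How far have the bonds come at the saddle point? By bond order is meant the Wiberg bond order in the IAO basis, by charge the IAO charge, at B3LYP-D3(BJ)/def2-SVP. The new bonds show a C8-C7 bond order of 0.46 at the transition state and a C5-O9 bond order of 0.32. The diene framework carries a C4-C2 bond order of 1.36, a C8-C4 bond order of 1.42 and a C2-C5 bond order of 1.48. The carbonyl carries a C7-O9 bond order of 1.46. C8-C7 has made 46% of its change in bond order, and C5-O9 has made 33% of its change in bond order. On average the two forming bonds stand at 39% of their change in bond order, and the structure has a synchronicity of 0.83 at the transition state. The blind forecast that the transition state would be central does not hold: the transition state is early. Between the partners, partner A has given up 0.25 e of charge at the transition state, and partner B has taken up 0.25 e of charge at the transition state.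

The energies remain. The level is M06-2X/def2-TZVP//B3LYP-D3(BJ)/def2-SVP in the gas phase, the energies are given in electronic energy and a barrier is counted from the separated molecules, unless something else is named. Between the two ends of the step lies a reaction energy of -36.0 kcal/mol between the separate, relaxed molecules of the two sides, in electronic energy at M06-2X/def2-TZVP//B3LYP-D3(BJ)/def2-SVP in the gas phase. Splitting the climb into the shapes of the partners and their contact, the 24.2 kcal/mol of electronic energy to distort partner A, the 13.7 kcal/mol of electronic energy to distort partner B and the electronic interaction energy of -24.7 kcal/mol between them add up to the barrier of 13.2 kcal/mol in electronic energy above the separated molecules at B3LYP-D3(BJ)/def2-SVP in the gas phase. One further test is a change of surroundings. At B3LYP-D3(BJ)/def2-SVP, in electronic energy, the SMD (solvation model based on density) continuum model of acetonitrile in place of the gas phase moves the barrier, counted from the separated molecules, by 1.0 kcal/mol: the two values count as about the same. The last question is the height of the barrier itself. One set of structures, the saddle point and the minima on both sides as optimised at B3LYP-D3(BJ)/def2-SVP, gives a barrier in electronic energy above the separated molecules in the gas phase of 13.2 kcal/mol at B3LYP-D3(BJ)/def2-SVP, 12.5 kcal/mol at B3LYP-D3(BJ)/6-31G(d), 15.4 kcal/mol at M06-2X/6-31G(d), 16.9 kcal/mol at ωB97X-D/def2-SVP and 19.2 kcal/mol at M06-2X/def2-TZVP. The blind forecast of 20.0 kcal/mol for the barrier in electronic energy above the separated molecules at M06-2X/def2-TZVP//B3LYP-D3(BJ)/def2-SVP in the gas phase lies 0.8 kcal/mol over the calculated value and counts as a hit.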